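The question is which bonds change in `CO[c:3]1[cH:7][cH:6]o[cH:1]1.FC(F)(F)[CH:9]=[O:2]>>CO[C:3]1=[CH:7][C@H:6]2O[C@@H:1]1[C@H:9](C(F)(F)F)[O:2]2`, and what each reacting atom bears on either side of the arrow. In `CO[c:3]1[cH:7][cH:6]o[cH:1]1` the five-membered ring holds one oxygen, and the two ring carbons bonded to it, C1 and C6, each carry one hydrogen. C3, next to C1, carries the methoxy group; C7, next to C6, carries one hydrogen. In `[O:2]=[CH:9]C(F)(F)F` the aldehyde carbon C9 bears one hydrogen and the trifluoromethyl group, and its double bond goes to O2. The step drawn here, read from left to right, is a hetero-Diels-Alder reaction of a diene with a heterodienophile. Here the diene is the carbon chain C1, C3, C7, C6 of the ring, with C1 and C6 as its ends, and the heterodienophile is the C9-O2 double bond. Written with alternating bonds, the ring has double bonds at C1-C3 and C7-C6 and a single bond at C3-C7. Two bonds form: C1-C9 joins the end beside the methoxy-bearing C3 to the aldehyde carbon, and C6-O2 joins the end beside C7 to the aldehyde oxygen. C1-C3 drops to a single bond, C7-C6 drops to a single bond, C9-O2 drops to a single bond, and C3-C7 rises to a double bond. What is new in `CO[C:3]1=[CH:7][C@@H:6]2[O:2][C@@H:9](C(F)(F)F)[C@H:1]1O2` is a bridged bicycle: the ring oxygen spans C1 and C6, which are now also linked through C3 and C7 and through C9 and O2. C9 is a saturated carbon bearing hydrogen and the trifluoromethyl group, and C3 keeps its methoxy group on the new double bond to C7. On geometries from B3LYP-D3(BJ)/def2-SVP throughout: electronic energies in the gas phase, with barriers from the separated molecules. This step's numbers are for its exo transition state, which lies above the endo one. 7.8 kcal/mol at B3LYP-D3(BJ)/def2-SVP, 11.3 kcal/mol at B3LYP-D3(BJ)/def2-TZVP: this step's barrier moves by +3.5 kcal/mol between the two. In its class, 638 steps computed alike, the same change comes to +3.9 kcal/mol in the median and to between +3.0 kcal/mol and +4.9 kcal/mol in eight of ten: this step lies inside that span. What to allow for on a next step of this class computed alike: 1.0 kcal/mol around the barrier at B3LYP-D3(BJ)/def2-SVP with the class's median added, as in eight of ten or more of these steps. Tried on this step: 11.7 kcal/mol expected, 11.3 kcal/mol found at B3LYP-D3(BJ)/def2-TZVP: off by 0.4 kcal/mol, inside the allowance.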